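In `COC[C@H:6](C)[CH2:3][O:9][C:8](C)=[O:4]>>COC[C:6](C)=[CH2:3].C[C:8](=[O:9])[OH:4]` one bond has to be made, H6-O4, and two have to be broken, H6-C6 and C3-O9. The step drawn here, read from left to right, is an ester pyrolysis (syn elimination of an acid from a carboxylic or carbonic ester).

The reactant `COC[C@H:6](C)[CH2:3][O:9][C:8](C)=[O:4]` is an acetate ester. Its ester oxygen O9 links C8, the acyl carbon, to C3, a methylene carbon. C8 also bears a methyl group and the carbonyl oxygen O4. Bonded to C3 stands C6, which carries H6, a methyl group and a methoxymethyl group, and which is a stereocentre as drawn. The product side holds two molecules. One is `[CH2:3]=[C:6](C)COC`, an ether with a carbon-carbon double bond, in which C3 is a methylene end. C6-C3 rises to a double bond, and the stereocentre at C6 is gone. The other molecule is acetic acid, `C[C:8](=[O:9])[OH:4]`. H6 passes from C6 to O4, which becomes the hydroxyl oxygen of the acid. C8-O4 drops to a single bond. O9-C8 rises to a double bond, and O9 is now the carbonyl oxygen of the acid. Both oxygens of the ester group leave with the acid, and the oxygen that remains in the alkene is the methoxy oxygen.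

The energies are electronic, in the gas phase; both levels are run on one set of geometries, from B3LYP-D3(BJ)/def2-SVP; each reaction energy is taken between the separate, relaxed molecules of the two sides. From B3LYP/def2-SVP to B3LYP-D3(BJ)/def2-SVP this step's reaction energy goes from 14.5 kcal/mol to 19.9 kcal/mol: the reaction energy shifts by +5.4 kcal/mol. Among the 220 steps counted for this class, the shift has its median at +4.8 kcal/mol; +3.9 kcal/mol to +6.5 kcal/mol holds eight of ten; this step is among those counted and lies inside that span. For a further step in this class, add 4.8 kcal/mol to its reaction energy at B3LYP/def2-SVP to estimate the one at B3LYP-D3(BJ)/def2-SVP, with a margin of 1.7 kcal/mol (how far the span above reaches from its median); the margin is on the shift between the two levels alone, not on how accurate either level is. For this step the rule yields 14.5 kcal/mol plus 4.8 kcal/mol, that is 19.3 kcal/mol; at B3LYP-D3(BJ)/def2-SVP the calculation gives 19.9 kcal/mol; 0.6 kcal/mol apart, inside the margin.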